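Which bonds have to be made and broken, and between which labelled atoms, in the step `O=c1o[cH:3][cH:4][c:9](-c2ccccc2)[cH:5]1.FC(F)(F)[C:1]#[CH:8]>>O=C1O[C@@H:3]2[CH:4]=[C:9](c3ccccc3)[C@H:5]1[C:1](C(F)(F)F)=[CH:8]2`? The step drawn here, read from left to right, is a Diels-Alder reaction of a 2-pyrone with an alkyne. One reactant, `O=c1[cH:5][c:9](-c2ccccc2)[cH:4][cH:3]o1`, is a six-membered ring of five carbons and one oxygen. The ring oxygen is bonded to the carbonyl carbon and to C3, which carries one hydrogen. Around the ring from there, C3 is bonded to C4, which also carries one hydrogen, C4 is bonded to C9, which bears the phenyl group, and C9 is bonded to C5, which carries one hydrogen and is bonded to the carbonyl carbon. The other reactant, `[CH:8]#[C:1]C(F)(F)F`, has the triple bond C1-C8: C1 bears the trifluoromethyl group and C8 carries one hydrogen.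

Two bonds form, C5-C1 and C3-C8, and no bond breaks. The trifluoromethyl-bearing carbon C1 thus joins C5, the ring carbon bonded to the carbonyl carbon, and C8 joins C3, the ring carbon bonded to the ring oxygen. Drawn with localised double bonds, the ring has its double bonds at C3-C4 and C5-C9. C3-C4 drops to a single bond, C5-C9 drops to a single bond, and C4-C9 rises to a double bond. C1-C8 drops to a double bond. What is new in the product, `O=C1O[C@@H:3]2[CH:4]=[C:9](c3ccccc3)[C@H:5]1[C:1](C(F)(F)F)=[CH:8]2`, is a bicyclic skeleton with C3 and C5 as bridgeheads, each still carrying its hydrogen. Three bridges join them: the ring oxygen with the carbonyl carbon, the C4-C9 double bond with the phenyl group on C9, and the C1-C8 double bond with the trifluoromethyl group on C1.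

The geometries come from B3LYP-D3(BJ)/def2-SVP; the barriers, electronic energies in the gas phase, count from the separated molecules. +4.7 kcal/mol: by so much this step's barrier moves from B3LYP-D3(BJ)/def2-SVP, 15.1 kcal/mol, to ωB97M-V/def2-TZVP, 19.8 kcal/mol. Eight of ten of the 77 steps of its class computed alike show a move between +4.0 kcal/mol and +8.1 kcal/mol, with a median of +4.7 kcal/mol: this step lies inside that span. In eight of ten or more of these steps the class's median, added to the barrier at B3LYP-D3(BJ)/def2-SVP, gave the barrier at ωB97M-V/def2-TZVP to within 3.4 kcal/mol: on a next step of the class computed alike allow for that much. For this step the sum is 19.8 kcal/mol and the barrier at ωB97M-V/def2-TZVP 19.8 kcal/mol: 0.0 kcal/mol apart, within the allowance; with nothing added the two barriers lie 4.7 kcal/mol apart; this step is itself among the 77 steps counted.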